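What is the barrier of the step `C[C@@:5]12[C@@H](CC#N)C[C@@H:2]([CH:4]=[N:9]1)[N:7]=[N:3]2>>C[C:5]1=[N:9][CH:4]=[CH:2]C[C@@H]1CC#N.[N:7]#[N:3]`, and what reaction energy does it lead to? C5 carries a methyl group and is bonded to N3 and N9, and the ring carbon beside it carries the cyanomethyl group. C2 carries a hydrogen and is bonded to N7 and C4. A methylene group links C2 to the carbon with the cyanomethyl group. C4 is double-bonded to N9, and N3 is double-bonded to N7, so the two nitrogens form a bridge between C5 and C2. Two bonds break, C5-N3 and N7-C2, and N3 and N7 leave as `N#N`. The ring that remains is `C[C:5]1=[N:9][CH:4]=[CH:2]C[C@@H]1CC#N`. C5-N9 rises to a double bond, C2-C4 rises to a double bond, and C4-N9 drops to a single bond.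

The step drawn here, read from left to right, is a retro-Diels-Alder loss of dinitrogen from the bicyclic adduct of an azine and an alkene.

The forecaster reasoned that turning the azo double bond into the triple bond of dinitrogen would release a great deal of energy. That release should be partly felt in the transition state, and the step should be easy. The forecaster expected conjugation between the new imine and alkene units to add driving force. From both effects one would expect a strongly downhill reaction.

For the energies of this step, unless something else is named, an energy here is an electronic energy at ωB97M-V/def2-TZVP on geometries from B3LYP-D3(BJ)/def2-SVP in the gas phase, and a barrier is counted from the reactant at its lowest located minimum. The calculation gives a 10.6 kcal/mol barrier in electronic energy above the reactant at its lowest located minimum at ωB97M-V/def2-TZVP//B3LYP-D3(BJ)/def2-SVP in the gas phase. Concerning the height of this climb, the blind forecast of 20.0 kcal/mol for the barrier in electronic energy above the reactant at its lowest located minimum at ωB97M-V/def2-TZVP//B3LYP-D3(BJ)/def2-SVP in the gas phase came out 9.4 kcal/mol too high.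

Across five levels, keeping the structures of the saddle point and of the minima on both sides as B3LYP-D3(BJ)/def2-SVP gave them, the barrier in electronic energy above the reactant at its lowest located minimum in the gas phase is 7.2 kcal/mol at B3LYP-D3(BJ)/def2-SVP, 6.9 kcal/mol at B3LYP-D3(BJ)/6-31G(d), 9.7 kcal/mol at PBE0-D3(BJ)/def2-TZVP, 12.0 kcal/mol at ωB97X-D/def2-SVP and 10.6 kcal/mol at ωB97M-V/def2-TZVP. With the functional kept, set against B3LYP-D3(BJ)/def2-SVP, B3LYP-D3(BJ)/6-31G(d)//B3LYP-D3(BJ)/def2-SVP moves the barrier, counted from the reactant at its lowest located minimum, by 0.2 kcal/mol, which counts as about the same, both in electronic energy in the gas phase. With another functional and another basis set, set against B3LYP-D3(BJ)/def2-SVP, PBE0-D3(BJ)/def2-TZVP//B3LYP-D3(BJ)/def2-SVP raises the barrier, counted from the reactant at its lowest located minimum, by 2.6 kcal/mol, both in electronic energy in the gas phase. With the basis set kept and the functional changed, set against B3LYP-D3(BJ)/def2-SVP, ωB97X-D/def2-SVP//B3LYP-D3(BJ)/def2-SVP raises the barrier, counted from the reactant at its lowest located minimum, by 4.8 kcal/mol, both in electronic energy in the gas phase.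

The path ends at a reaction energy of -37.1 kcal/mol in electronic energy between the minima at the two ends of the path at ωB97M-V/def2-TZVP//B3LYP-D3(BJ)/def2-SVP in the gas phase. The same two minima carry a reaction energy of -35.4 kcal/mol in electronic energy between the minima at the two ends of the path at B3LYP-D3(BJ)/def2-SVP in the gas phase. The separated products come to a reaction energy of -35.2 kcal/mol in electronic energy between the separate, relaxed molecules of the two sides at ωB97M-V/def2-TZVP//B3LYP-D3(BJ)/def2-SVP in the gas phase. The blind forecast of -52.0 kcal/mol for the reaction energy in electronic energy between the separate, relaxed molecules of the two sides at ωB97M-V/def2-TZVP//B3LYP-D3(BJ)/def2-SVP in the gas phase came out 16.8 kcal/mol too low.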